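I set the step down as drawn: `C1C([C@@H]2C(N([C@@H](C(NC(C)C)=O)c3ccccc3)[C@@H](C[N:8]2CCC[CH2:9][Br:2])CC(C)C)=O)Cc2ccccc21>>c1cccc2c1CC(C2)[C@@H]1C(=O)N([C@H](c2ccccc2)C(=O)NC(C)C)[C@H](CC(C)C)C[N+:8]21[CH2:9]CCC2.[Br-:2]`. The forecaster thought at once of charge: two neutral centres should become separated charges in the gas phase, and it reasoned that nothing there would stabilise them. The change drawn is a displacement of bromide by an amine of the same chain, which closes a ring.

I read the drawing myself. The reactant has a six-membered ring with an amide inside it. N8 is a tertiary nitrogen and bears a chain of four carbons. The terminal carbon of that chain is C9, which bears Br2. The product gains a five-membered ring. N8-C9 forms and C9-Br2 breaks. N8 carries a formal positive charge in the product, and bromide stands apart.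

Back to the forecaster. It reasoned that the charge separation would push the barrier up. It expected a late transition state with much of the charge transferred. The forecaster reasoned that the tether should place C9 well for attack. It expected the closure of a five-membered ring to cost little. The forecaster argued that the nitrogen, tether and leaving bromine could not become perfectly collinear. It thought this bent approach should cost some energy. Freezing the chain's rotors should add an entropic penalty, the forecaster assumed. It expected the new quaternary centre beside a large ring substituent to cost energy too. Against all that, the forecaster reasoned that bromide should be a good leaving group. It thought the amide hydrogen and other polarised hydrogens could stabilise the developing anion. The forecaster judged the balance of these effects and settled on a figure for the barrier. It expected C9-Br2 to be stretched well beyond its normal length. It expected N8-C9 to be fairly advanced, though short of the final bond.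

Now the calculation. The neural network potential OrbMol v2 supplied both energies and geometries. For the energies, gas-phase free energy (low modes after Grimme, 298 K, 1 atm) is meant, counted from the minimum at the start of the path.

I compare the two sides of the step. They differ by a 1.2 kcal/mol reaction energy, from the first minimum to the last, with the products together as an ion pair. Next, the climb. The step needs a barrier of 27.0 kcal/mol. The blind guess of 25.0 kcal/mol for the barrier proved 2.0 kcal/mol too low. The barrier comes from a single starting conformer.

How far have the two bonds changed? The bond orders are of Wiberg's kind, from GFN2-xTB. The saddle point shows N8-C9 with a bond order of 0.34 at the saddle point and C9-Br2 with a bond order of 0.53.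

I take the lengths one bond at a time. The product has an N8-C9 separation of 1.51 Å at the end of the path. The saddle point has N8-C9 of length 2.01 Å in the transition state. The guess of 2.03 Å for N8-C9 proved 0.02 Å too long.

Now the other bond. The reactant has C9-Br2 at 1.95 Å at the path's reactant end. The saddle point has C9-Br2 at 2.52 Å at the saddle point. The guess of 2.55 Å for C9-Br2 was 0.03 Å too long. The potential aims to copy ωB97M-V in def2-TZVPD. The uphill reaction energy belongs to the gas phase. A polar solvent stabilises the ammonium and bromide ions, and there such a ring closure runs downhill.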